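`C=C[N:8]=[N+:4]=[N-:3].CC(C)(C)O[C:2](C)=[CH2:6]`

Two bonds have to be made here, N8-C2 and N3-C6, and you can read them straight off the reaction: `C=C[N:8]=[N+:4]=[N-:3].CC(C)(C)O[C:2](C)=[CH2:6]>>C=C[N:8]1[N:4]=[N:3][CH2:6][C@:2]1(C)OC(C)(C)C`. As drawn, from left to right, this step is a 1,3-dipolar cycloaddition of an azide to an alkene. The drawing also asks something of bonds already there: C2-C6 drops to a single bond, and N8-N4 drops to a single bond as well. Nothing is broken outright in the drawing.

You have the structures in front of you, so go through the two molecules atom by atom. In the azide `C=C[N:8]=[N+:4]=[N-:3]`, N8 carries the vinyl group, N4 is the central nitrogen and N3 is the terminal one. Note the formal charges: N4 is drawn with a plus and N3 with a minus. In the alkene `CC(C)(C)O[C:2](C)=[CH2:6]`, C2 carries a methyl group and a tert-butoxy group, while C6 is the methylene end. So N8 goes to the substituted carbon C2, and the terminal N3 goes to C6.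

Now look at the product, `C=C[N:8]1[N:4]=[N:3][CH2:6][C@:2]1(C)OC(C)(C)C`. What do you see? A ring of five atoms: N8, N4, N3, C6 and C2. N8 has three neighbours there: N4, C2 and the vinyl carbon. C2 has four: N8, C6, the methyl carbon and the tert-butoxy oxygen. The formal charges are gone from the drawing.

Let us walk the path from the reactant end. Keep in mind that what follows is electronic energy at B3LYP-D3(BJ)/def2-SVP in the gas phase, with each barrier counted from the complex of the two partners, wherever nothing else is named. Keep in mind too that the bond orders are of Wiberg's kind, in the IAO basis. Watch N8-C2 and N3-C6. 1% of the way along the stretch of the path in which the bonds change, the electronic energy at B3LYP-D3(BJ)/def2-SVP in the gas phase lies 10.1 kcal/mol above the complex of the two partners; N8-C2 measures 2.59 Å (bond order 0.04), N3-C6 measures 2.55 Å (0.06).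

Where does the transition state lie? The transition state lies at 36% of the stretch of the path in which the bonds change. How high is it? The calculation finds a 17.8 kcal/mol barrier above the complex of the two partners, in electronic energy at B3LYP-D3(BJ)/def2-SVP in the gas phase. Beside that figure stands a 23.8 kcal/mol barrier above the complex of the two partners, in electronic energy at ωB97M-V/def2-TZVP//B3LYP-D3(BJ)/def2-SVP in the gas phase.

Is this transition state early or late? Early or late is judged here by the bond orders: on average the two forming bonds have come 33% of their way at the transition state (early under 40%, late over 60%), which makes it early; the place on the way, in per cent of the stretch, is a second measure. Which of the two new bonds has come further at that point? N3-C6 is further along than N8-C2 at the transition state.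

And over the whole stretch, do N3-C6 and N8-C2 change together or one after the other? Along the path N3-C6 changes before N8-C2. In figures, N3-C6 is half changed at 40% of the stretch of the path in which the bonds change, and N8-C2 is half changed at 64% of that stretch. Along the path the bonds change in one stage.

Now come back to N3-C6 and N8-C2 beyond the transition state. 51% of the way along the stretch of the path in which the bonds change, the electronic energy at B3LYP-D3(BJ)/def2-SVP in the gas phase lies 14.8 kcal/mol above the complex of the two partners; N8-C2 measures 2.19 Å (bond order 0.35), N3-C6 measures 1.83 Å (0.68). The path goes on beyond the point at 51% of that stretch: the energy there is still 35.9 kcal/mol above the minimum at the product end of the path. The step comes out at a -21.1 kcal/mol reaction energy between the minima at the two ends of the path, in electronic energy at B3LYP-D3(BJ)/def2-SVP in the gas phase.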